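The structures come as one line: `O[C@@H]1C[C@:7]1([OH:1])[CH3:9]>>[CH4:9].O[C@@H]1C[C:7]1=[O:1]`.

The forecaster thought at once of methane leaving a ring alcohol in a single four-center move. The drawing shows what is at stake. C7 belongs to a three-membered ring and carries both the methyl carbon C9 and the hydroxyl oxygen O1, and a second hydroxyl group stands on a neighbouring ring carbon. The bonds C9-C7 and O1-H1 break, the bond C9-H1 forms, and C7-O1 rises to a double bond, leaving methane and a ketone in the three-membered ring. The methylene carbon of the ring and the second hydroxyl group appear nowhere in the list of changes. The reacting atoms C7, O1, H1 and C9 make a ring of four atoms at the transition state.

The forecaster reasoned that this would be among the hardest thermal steps an alcohol could undergo. It reasoned that a strong carbon-carbon bond and a strong oxygen-hydrogen bond would have to break while the methyl carbon picked up a hydrogen through a badly bent geometry. The forecaster argued that the forming carbon-hydrogen bond and the new carbonyl pi bond would give back less at the saddle point than would be lost. The forecaster expected two further burdens. The new carbonyl carbon would sit in a three-membered ring, which should push the step uphill. The forecaster assumed that a plain methyl group would offer no help with partial radical or carbanionic character at C9. From all this the forecaster concluded that the saddle point would lie late. The C9-C7 bond should be stretched past the midpoint there, and the new C9-H1 bond should still be long. It guessed a figure for the barrier and a length for each of these two bonds.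

Now to the calculation. The path runs in one stage, with a single imaginary frequency of 1901i cm-1. What moves in that mode is the next question. Of the stretching of the three forming and breaking bonds in the imaginary mode, C9-H1 makes up 54%. Of the stretching of the three forming and breaking bonds in the imaginary mode, O1-H1 makes up 44%. For the third bond, of the stretching of the three forming and breaking bonds in the imaginary mode, C9-C7 makes up 1%.

Energy comes next. For the energies here, barriers are counted from the minimum at the reactant end of the path; unless something else is named they are given in electronic energy, in the gas phase, at ωB97M-V/def2-TZVP//B3LYP-D3(BJ)/def2-SVP. The step as a whole costs a 24.8 kcal/mol reaction energy in electronic energy between the minima at the two ends of the path at ωB97M-V/def2-TZVP//B3LYP-D3(BJ)/def2-SVP in the gas phase. The climb itself comes to a 96.3 kcal/mol barrier in electronic energy above the minimum at the reactant end of the path at ωB97M-V/def2-TZVP//B3LYP-D3(BJ)/def2-SVP in the gas phase. The blind forecast of 88.0 kcal/mol for the barrier in electronic energy above the minimum at the reactant end of the path at ωB97M-V/def2-TZVP//B3LYP-D3(BJ)/def2-SVP in the gas phase lies 8.3 kcal/mol under the calculated value.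

After the energy comes the geometry, one bond at a time, starting with the bond that ties the methyl carbon to the ring. The calculation starts from C9-C7 measuring 1.51 Å at the reactant end of the path and arrives at C9-C7 measuring 1.91 Å at the transition state. The forecast of 2.15 Å for C9-C7 is 0.24 Å longer than the calculated value.

Then the bond that delivers the hydrogen to the methyl carbon. The optimised structures have C9-H1 measuring 1.10 Å at the product end of the path, set beside C9-H1 measuring 1.33 Å at the transition state. The forecast of 1.45 Å for C9-H1 is 0.12 Å longer than the calculated value.

The bond that the hydrogen leaves completes the set. Here the computed values are O1-H1 measuring 0.97 Å at the reactant end of the path and O1-H1 measuring 1.40 Å at the transition state.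

The charges are IAO charges and the bond orders are of Wiberg's kind, in the IAO basis, at B3LYP-D3(BJ)/def2-SVP. How far has each bond travelled between the two ends of the path? The optimised saddle structure has a C9-H1 bond order of 0.31 at the transition state, an O1-H1 bond order of 0.19 and a C9-C7 bond order of 0.47. Beside them stands a C7-O1 bond order of 1.19. The charges on the two atoms of the new carbonyl are worth setting beside their starting values. The oxygen shows -0.52 e on O1 at the reactant end of the path and -0.63 e on O1 at the transition state. Its carbon shows 0.20 e on C7 at the reactant end of the path and 0.30 e on C7 at the transition state.

Progress can also be counted bond by bond. C9-H1 has covered 32% of the way to its product bond order. O1-H1 has covered 78% of the way to its product bond order. C9-C7 has covered 54% of the way to its product bond order. On average the three forming and breaking bonds stand at 55% of their change in bond order. For the position along the path, the blind forecast that the transition state would be late does not hold: the saddle point is central.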